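`[Cl:6][C:7][Cl:3].CC(C)(c1ccc(C(F)(F)F)cc1)[C:9]#[CH:4]`

Question: what do the two molecules on the left of this step become, bond by bond, and what reaction energy goes with that change? Read off the drawing, two chlorine atoms sit on the carbene carbon C7, one hydrogen sits on the alkyne end C4, and the alkyne carbon C9 carries a quaternary carbon bearing two methyl groups and a benzene ring with a trifluoromethyl group para to that carbon: `[Cl:6][C:7][Cl:3].CC(C)(c1ccc(C(F)(F)F)cc1)[C:9]#[CH:4]>>CC(C)(c1ccc(C(F)(F)F)cc1)[C:9]1=[CH:4][C@@:7]1([Cl:6])[Cl:3]`. The step drawn here, read from left to right, is an addition of a singlet carbene to an alkyne (a cyclopropene forms).

The left side holds two molecules. The first is dichlorocarbene, `[Cl:6][C:7][Cl:3]`, in which C7 has only two bonds. The second, `[CH:4]#[C:9]C(C)(C)c1ccc(C(F)(F)F)cc1`, is a terminal alkyne, with C4 and C9 joined by a triple bond. The right side holds one molecule, `CC(C)([C:9]1=[CH:4][C:7]1([Cl:6])[Cl:3])c1ccc(C(F)(F)F)cc1`, a cyclopropene whose three-membered ring is made of C4, C7 and C9. No atom leaves, and no by-product is drawn. Two bonds form, C7-C4 and C7-C9, both at the carbene carbon, one to each alkyne carbon. C7 has four bonds on the product side, where it had two. No bond is drawn as broken outright: C4-C9, triple on the left, stands as the ring's double bond on the right.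

The class is one in which two molecules become one; both reaction energies are differences between the separate, relaxed molecules of the two sides, product side less reactant side; a single level serves throughout, B3LYP-D3(BJ)/def2-SVP in the gas phase, for geometries and harmonic frequencies too; each species counts as an ideal gas at 1 atm, 298.15 K. This step's reaction energy is -73.9 kcal/mol in electronic energy and -57.7 kcal/mol in free energy: a correction of +16.2 kcal/mol. +13.2 kcal/mol is the entropy term by itself: two freely moving molecules have become one, which trades translation and rotation for vibration; the rest of the correction, +3.0 kcal/mol, is zero-point energy and thermal enthalpy. Leaving the class aside and counting all 22,021 computed steps in which two molecules become one, none larger than 28 non-hydrogen atoms, around a median of +18.1 kcal/mol, four in five of the corrections lie from +16.1 kcal/mol to +19.7 kcal/mol; a step of an unknown class can go by this: add 18.1 kcal/mol to its electronic reaction energy, give or take 2.0 kcal/mol. That margin comes from the classes counted, most of them cycloadditions, and does not hold for every class: many steps that join two molecules add only about 15 kcal/mol. For the 239 steps counted in this class alone the correction has a median of +16.0 kcal/mol and spans +15.2 kcal/mol to +16.9 kcal/mol in four cases of five; this step lies inside that range. For a further step of the class: add 16.0 kcal/mol to its electronic reaction energy to obtain the one in free energy; margin 0.9 kcal/mol (how far that range reaches from its median); what the margin covers is the correction's spread, not the error of a reaction energy. Worked on this step, the rule by the count of molecules gives -55.8 kcal/mol; computed: -57.7 kcal/mol; 1.9 kcal/mol apart, inside the count's margin of 2.0 kcal/mol. The class's rule yields -73.9 kcal/mol plus 16.0 kcal/mol, that is -57.9 kcal/mol, and leaves 0.2 kcal/mol to the computed -57.7 kcal/mol: inside the class's margin of 0.9 kcal/mol; the nearer estimate is the class's. For steps of this kind the more reliable ωB97M-V/def2-TZVP puts the electronic reaction energy about 6 kcal/mol higher than B3LYP-D3(BJ)/def2-SVP does, which would make it about -68 kcal/mol for this step.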